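A: The bonds that have to be broken and changed in `CCC(=O)[C:7]1=[N:6][C@H:3](C)[CH2:9]1>>CCC(=O)[C:7](/[N:6]=[CH:3]\C)=[CH2:9]` are C9-C3, C9-C7, N6-C3 and C7-N6.

B: Take them one at a time. Which of them is lost outright?

A: C9-C3 breaks. C9-C7 rises to a double bond, N6-C3 rises to a double bond, and C7-N6 drops to a single bond. No bond forms between atoms that were unbonded.

B: And the reactant itself?

A: It has a four-membered ring with one nitrogen and three carbons. Inside it, C7 carries the propanoyl group, C3 carries a methyl group and is a stereocentre, and C9 is a ring methylene.

B: And on the right of the arrow?

A: An open chain. C9 is now a terminal methylene on C7, C7 still carries the propanoyl group, and N6 links C7 to C3, which carries the methyl group and a hydrogen. The stereocentre at C3 is gone.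

B: Does the ketone take part?

A: Its carbonyl group is drawn the same on both sides of the arrow. The step drawn here, read from left to right, is a four-electron ring opening of a 1-azetine.

B: Which bond do we look at along the path?

A: C9-C3 is the bond to look at. The bond orders are of Wiberg's kind, in the IAO basis. Barriers are counted from the minimum at the reactant end of the path; unless something else is named they are given in electronic energy, in the gas phase, at B3LYP-D3(BJ)/def2-SVP.

B: What does C9-C3 look like on the way up?

A: At 23% of the stretch of the path in which the bonds change the electronic energy at B3LYP-D3(BJ)/def2-SVP in the gas phase is 29.2 kcal/mol above the minimum at the reactant end of the path, with C9-C3 at 1.96 Å (bond order 0.81).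

B: How high is the top of the climb?

A: The calculation gives a barrier of 37.4 kcal/mol in electronic energy above the minimum at the reactant end of the path at B3LYP-D3(BJ)/def2-SVP in the gas phase. Beside it stands a barrier of 41.0 kcal/mol in electronic energy above the minimum at the reactant end of the path at ωB97M-V/def2-TZVP//B3LYP-D3(BJ)/def2-SVP in the gas phase.

B: Where on the path does the transition state lie?

A: The transition state lies at 46% of the stretch of the path in which the bonds change. Judged by how far the bond changes have come, the transition state is central.

B: And C9-C3, where does it reach the middle of its change?

A: C9-C3 reaches half of its change at 48% of the stretch of the path in which the bonds change.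

B: How many stages does the path have?

A: The path has a single stage.

B: And on the descent, what has become of C9-C3?

A: At 96% of the stretch of the path in which the bonds change the electronic energy at B3LYP-D3(BJ)/def2-SVP in the gas phase is 13.6 kcal/mol above the minimum at the reactant end of the path, with C9-C3 at 2.55 Å (bond order 0.11). At 96% of that stretch the path is not yet at its end: the energy there lies 19.8 kcal/mol above the minimum at the product end of the path. In the calculation the step has a reaction energy of -6.2 kcal/mol in electronic energy between the minima at the two ends of the path at B3LYP-D3(BJ)/def2-SVP in the gas phase.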